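`F/[CH:6]=[CH:7]/[CH:4]=[CH2:1].Fc1ccc(C[CH:8]=[O:5])cc1`

A fluorine sits on C6, one end of the diene `[CH2:1]=[CH:4]/[CH:7]=[CH:6]/F`, and C1 at the other end of the chain C6, C7, C4, C1 is a bare methylene end. In `[O:5]=[CH:8]Cc1ccc(F)cc1` the aldehyde carbon C8 carries a hydrogen, the double bond to O5 and a methylene group joined to a benzene ring with fluorine at the para position. The reaction as drawn is `F/[CH:6]=[CH:7]/[CH:4]=[CH2:1].Fc1ccc(C[CH:8]=[O:5])cc1>>Fc1ccc(C[C@@H:8]2[C@@H:6](F)[CH:7]=[CH:4][CH2:1][O:5]2)cc1`.

The step drawn here, read from left to right, is a hetero-Diels-Alder reaction of a diene with a heterodienophile.

What must change? C6-C8 forms and C1-O5 forms, which closes a six-membered ring of O5, C1, C4, C7, C6 and C8. C8-O5 drops to a single bond, C6-C7 drops to a single bond, C4-C1 drops to a single bond and C7-C4 rises to a double bond.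

What should that cost, and what should it return? From these structures the forecaster judged the partners poorly matched for a fast reaction. It reasoned that the benzyl group would give the carbonyl no activation. The forecaster thought the fluorine on C6 would supply no push-pull polarization. A hard climb was therefore to be expected. The forecaster reasoned that trading two pi bonds for two sigma bonds and a ring should release energy. It expected only a moderate release because the new carbon-oxygen single bond should recover just part of the strong carbonyl pi bond.

How high is the climb? Unless something else is named, an energy here is an electronic energy at ωB97M-V/def2-TZVP on geometries from B3LYP-D3(BJ)/def2-SVP in the gas phase and a barrier is counted from the separated molecules. The calculation arrives at a barrier of 25.0 kcal/mol at ωB97M-V/def2-TZVP//B3LYP-D3(BJ)/def2-SVP in the gas phase, in electronic energy, above the separated molecules. The blind forecast of 27.0 kcal/mol for the barrier in electronic energy above the separated molecules at ωB97M-V/def2-TZVP//B3LYP-D3(BJ)/def2-SVP in the gas phase turned out 2.0 kcal/mol too high, which counts as a hit.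

Does the starting point of the count matter? Taken from the other minimum, the same saddle point stands at a barrier of 27.3 kcal/mol at ωB97M-V/def2-TZVP//B3LYP-D3(BJ)/def2-SVP in the gas phase, in electronic energy, above the complex of the two partners. How far apart do the two starting points lie? Counted from the complex of the two partners the barrier in electronic energy at B3LYP-D3(BJ)/def2-SVP in the gas phase is 5.2 kcal/mol higher than counted from the separated molecules. One caution: in a basis of this size each partner borrows the other's basis functions once the two are close, which lowers the complex and the transition state by a few kcal/mol against the separated molecules (basis-set superposition).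

What does the choice of method do to the figure? On the geometries optimised at B3LYP-D3(BJ)/def2-SVP, the saddle point's and those of the minima on both sides, the barrier in electronic energy above the separated molecules in the gas phase comes to 18.3 kcal/mol at B3LYP-D3(BJ)/def2-SVP, 26.8 kcal/mol at B3LYP/6-31G(d), 23.4 kcal/mol at M06-2X/6-311+G(d,p), 20.3 kcal/mol at M06-2X/6-31G(d) and 25.0 kcal/mol at ωB97M-V/def2-TZVP. Measured against the geometry's own level, in electronic energy in the gas phase, the change from B3LYP-D3(BJ)/def2-SVP to B3LYP/6-31G(d)//B3LYP-D3(BJ)/def2-SVP raises the barrier, counted from the separated molecules, by 8.5 kcal/mol. Likewise, in electronic energy in the gas phase, the change from B3LYP-D3(BJ)/def2-SVP to M06-2X/6-311+G(d,p)//B3LYP-D3(BJ)/def2-SVP raises the barrier, counted from the separated molecules, by 5.1 kcal/mol. For the third comparison, in electronic energy in the gas phase, the change from B3LYP-D3(BJ)/def2-SVP to M06-2X/6-31G(d)//B3LYP-D3(BJ)/def2-SVP raises the barrier, counted from the separated molecules, by 2.0 kcal/mol.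

What does a surrounding medium do? With the first solvent, at B3LYP-D3(BJ)/def2-SVP, in electronic energy, a conductor-like polarizable continuum model of acetonitrile in place of the gas phase raises the barrier, counted from the separated molecules, by 2.4 kcal/mol, and at B3LYP-D3(BJ)/def2-SVP, in electronic energy, the SMD (solvation model based on density) continuum model of acetonitrile in place of the gas phase raises the barrier, counted from the separated molecules, by 2.0 kcal/mol. Then the second solvent: at B3LYP-D3(BJ)/def2-SVP, in electronic energy, a conductor-like polarizable continuum model of toluene in place of the gas phase raises the barrier, counted from the separated molecules, by 1.3 kcal/mol, and at B3LYP-D3(BJ)/def2-SVP, in electronic energy, the SMD (solvation model based on density) continuum model of toluene in place of the gas phase raises the barrier, counted from the separated molecules, by 1.3 kcal/mol.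

Where does the step lead? The step has a -29.5 kcal/mol reaction energy at ωB97M-V/def2-TZVP//B3LYP-D3(BJ)/def2-SVP in the gas phase, in electronic energy, between the separate, relaxed molecules of the two sides. The blind forecast of -19.0 kcal/mol for the reaction energy in electronic energy between the separate, relaxed molecules of the two sides at ωB97M-V/def2-TZVP//B3LYP-D3(BJ)/def2-SVP in the gas phase turned out 10.5 kcal/mol too high. The path has a -27.2 kcal/mol reaction energy at ωB97M-V/def2-TZVP//B3LYP-D3(BJ)/def2-SVP in the gas phase, in electronic energy, between the minima at the two ends of the path. The same path has a -23.4 kcal/mol reaction energy at B3LYP-D3(BJ)/def2-SVP in the gas phase, in electronic energy, between the minima at the two ends of the path.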